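Which bonds form and which break? Look at the first reaction: `Nc1n[nH:4][cH:2][cH:9]1>>NC1=N[NH+:4]=[C-:2][CH2:9]1`. You start from a pyrazole that bears an amino group, a ring of five atoms with two nitrogens side by side. N4 is the ring nitrogen that carries a hydrogen, C2 is its carbon neighbour and carries H2, and C9 is the next carbon along, with one hydrogen of its own. What happens to H2? C2-H2 breaks and C9-H2 forms: the hydrogen steps from one ring carbon to the adjacent one. Two further bonds respond in the drawing. C2-C9 drops to a single bond. N4-C2 rises to a double bond. What is there at the end that was not there at the start? C9 now carries two hydrogens, C2 carries none and is drawn with a negative formal charge, and N4 is drawn with a positive one. The ring itself stays closed, and the amino group is untouched. At the transition state three of the four named atoms form a ring, and a bond that changes lies outside it.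

Now the second reaction: `[H]/N=[C:5](/[NH2:8])[C:6]1(C)C[C:10]1=C>>[H]/N=[C:5]1/[NH2+:8][C:10](=C)C[C-:6]1C`. Here you have a ring of three carbons. C6 carries a methyl group and an amidine group, C10 carries an exocyclic double bond to a methylene group, and the third ring member is a plain methylene. Within the amidine, C5 is the carbon, N8 is the amino nitrogen with its two hydrogens, and the other nitrogen is doubly bonded to C5. Which bonds change in the drawing? C6-C10 breaks, and the three-membered ring opens. C10-N8 forms, and a new ring closes. Count the new ring with me: the amidine carbon, the amino nitrogen, the carbon with the exocyclic double bond, the methylene, and the carbon with the methyl group, five members in all. What is new at the end? N8 keeps both hydrogens, has four bonds and is drawn with a positive formal charge. C6 has three bonds and is drawn with a negative formal charge. The exocyclic double bond and the imine nitrogen stand where they stood. At the transition state the reacting atoms form a ring of four atoms.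

Put the two drawings next to each other. Where are they alike? In each, one bond forms and one bond breaks. Each product is drawn with a positive nitrogen and a negative carbon that the starting molecule did not have, and each product holds a five-membered ring. Where are they unlike? One molecule keeps its ring from start to end, while the other gives up a three-membered ring and builds a five-membered one. One starts with a ring that contains nitrogen, the other starts with a ring of carbon alone and a nitrogen group hanging from it. You can find further differences in the drawings yourself. Among the things to keep in view, in the first reaction a hydrogen is among the atoms whose bonds form or break, in the second reaction none is; both start from one molecule and end as one.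

How high is each barrier, and in which kind of energy do you quote it? Each barrier is counted from the minimum at the reactant end of the path; all stand at ωB97M-V/def2-TZVP on geometries from B3LYP-D3(BJ)/def2-SVP in the gas phase. Temperature 298.15 K; zero-point and thermal terms from the frequencies at B3LYP-D3(BJ)/def2-SVP. From electronic energy to free energy, the first reaction's barrier in kcal/mol reads 65.1, 62.0 (zero-point energy added), 61.9 (enthalpy), 62.1 (free energy, harmonic, 1 atm), 62.1 (free energy, low modes after Grimme, 1 M). The second reaction's barrier in kcal/mol: electronic energy 63.3; with zero-point energy 61.4; enthalpy 61.3; free energy (harmonic, 1 atm) 61.6; free energy (low modes after Grimme, 1 M) 61.5.

Go through the steps in turn with me. On the zero-point term, adding zero-point energy moves the first reaction's barrier by -3.1 kcal/mol and the second reaction's by -1.9 kcal/mol: the first reaction's step is the lower by 1.2 kcal/mol. For the step that comes behind the enthalpy, going from enthalpy to free energy (harmonic, 1 atm) moves the first reaction's barrier by +0.2 kcal/mol and the second's by +0.3 kcal/mol: about the same step in both. How do the two zero-point steps sit among other computed reactions of their kinds? The first reaction's zero-point step, -3.1 kcal/mol, lies between the first and the last tenth of the 2,900 computed reactions from one molecule with a hydrogen among the atoms whose bonds form or break: median -3.7 kcal/mol, first and last tenth -5.5 kcal/mol and -2.6 kcal/mol. Among the 4,051 computed reactions from one molecule with no hydrogen among the atoms whose bonds form or break the zero-point step has a median of -1.8 kcal/mol and its first and last tenth at -3.3 kcal/mol and -0.8 kcal/mol: the second reaction's, -1.9 kcal/mol, lies between these two tenths. And what does the change of standard state do? Moving the standard state from 1 atm to 1 M leaves both free-energy barriers as they are: in each reaction one species goes in and one saddle point comes out. Where does that leave the two reactions side by side? In the calculation, in electronic energy the first reaction's barrier is the higher by 1.8 kcal/mol, in free energy (low modes after Grimme, 1 M) by 0.6 kcal/mol: the gap has shrunk by 1.2 kcal/mol. A count over many computed pairs closes the hour: the zero-point step is the lower where a hydrogen is among the atoms whose bonds form or break, as in 81 of 100 pairs of this kind.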